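`COC(=O)O[C:9]([CH2:5][O:8][CH:2]=[CH2:3])=[CH2:1]`

The ring of reacting atoms at the transition state has six members, C1, C9, C5, O8, C2 and C3, and it is a boat, in the step `COC(=O)O[C:9]([CH2:5][O:8][CH:2]=[CH2:3])=[CH2:1]>>COC(=O)O[C:9](=[CH2:5])[CH2:1][CH2:3][CH:2]=[O:8]`. I read the left side of that drawing from the carbonate end. An oxygen of the methyl carbonate group hangs on C9. That carbon also has a double bond to the methylene end C1 and a single bond to C5. C5 is a methylene joined through the ether oxygen O8 to a vinyl group, with C2 double-bonded to C3. So the starting material is an open chain of six atoms in a row, C1, C9, C5, O8, C2, C3, with a carbon-carbon double bond at each end. That is the layout of an allyl vinyl ether, and the step is a Claisen rearrangement.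

Now the right side. What has to happen to get there? The two ends of the chain meet, and C3-C1 forms. In the same step O8-C5 breaks, so one carbon-carbon bond is made and one carbon-oxygen bond is lost. The double bonds shift to fill the gaps. C5-C9 rises to a double bond and C9-C1 drops to a single bond. At the other end, C2-O8 rises to a double bond and C3-C2 drops to a single bond. The oxygen that was an ether oxygen is now the oxygen of an aldehyde, with C2 as the aldehyde carbon. C2 is linked through C3 and C1 to C9. The methyl carbonate group takes no part, and none of its bonds changes in the drawing. It stays on C9, and the methylene on the far side of the double bond is now C5. For anyone planning a synthesis, the product is an aldehyde with an enol carbonate at the other end of its chain.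

No structure was relaxed in a solvent: each number there rests on single points at the gas-phase geometries and is set against the gas phase; energies are electronic, at B3LYP-D3(BJ)/def2-SVP, the barrier counted from the minimum at the reactant end of the path; 0.5 kcal/mol or less counts as about the same. The calculation gives a barrier of 32.0 kcal/mol in the gas phase. The conductor-like model lowers the barrier by 1.1 kcal/mol in acetonitrile and lowers it by 0.6 kcal/mol in toluene. SMD lowers the barrier by 1.0 kcal/mol in acetonitrile and lowers it by 0.8 kcal/mol in toluene. The conductor-like model and SMD lie within 0.5 kcal/mol of each other in the barrier, for each solvent. Charges are IAO charges. The labelled atoms are the vinyl carbons C2 and C3, the ether oxygen O8, the methylene carbon C5, the carbonate-bearing carbon C9 and its methylene end C1, and at them C3-C1 forms, O8-C5 breaks, C2-O8 and C5-C9 rise to double bonds, and C3-C2 and C9-C1 drop to single bonds. The labelled atoms bear about as much charge, whatever its sign, at the transition state as at the reactant end of the path: within 0.10 e. Of every 100 of the 8,461 steps computed alike whose labelled atoms bear about as much charge, signs aside, at the transition state, within 0.10 e, acetonitrile in the conductor-like model lowers the barrier in 54, leaves it about the same in 33 and raises it in 13: this step is one of the 54 with the lower barrier; in SMD acetonitrile lowers this step's barrier.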